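`Fc1ccc(/[C:2]([CH3:4])=[CH:1]/[CH:3]=[O:5])cc1`

H4-O5 has to be made and H4-C4 has to be broken in `Fc1ccc(/[C:2]([CH3:4])=[CH:1]/[CH:3]=[O:5])cc1>>Fc1ccc([C:2](=[CH2:4])/[CH:1]=[CH:3]\[OH:5])cc1`. The step drawn here, read from left to right, is a [1,5] sigmatropic shift of hydrogen from a methyl group, cis to the carbonyl group, to the oxygen of an enone or enal, giving a dienol.

The reactant is an enal. Its aldehyde carbon C3 carries one hydrogen and the carbonyl oxygen O5, and a single bond joins it to C1. C1 carries one hydrogen and is double-bonded to C2. C2 bears two further groups: a para-fluorophenyl ring and the methyl carbon C4, which holds H4 among its three hydrogens. Counted from the carbon that gives up H4 to the oxygen that receives it, the chain of reacting atoms runs C4, C2, C1, C3, O5. The drawing changes each link of that chain. C4-C2 rises to a double bond, C2-C1 drops to a single bond, C1-C3 rises to a double bond, and C3-O5 drops to a single bond. The product is a dienol: O5 now bears the former H4 as a hydroxyl group on C3, and C4 is now a methylene end with two hydrogens.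

Measured from the reactant at its lowest located minimum, the two barriers share one level, B3LYP-D3(BJ)/def2-SVP in the gas phase, which also gave geometries and harmonic frequencies; in this class one molecule passes through the saddle point. No vibration is ever at rest; what all of them keep at absolute zero is the zero-point energy, and its change enters the barrier. In electronic energy the barrier is 26.1 kcal/mol, with zero-point energy 23.5 kcal/mol: this step's correction comes to -2.6 kcal/mol. The class is counted over 225 steps: their median correction is -2.6 kcal/mol, and four in five of them fall between -2.8 kcal/mol and -2.5 kcal/mol; the step told here lies inside that range. With only the electronic barrier of a further step in hand: take off 2.6 kcal/mol, keep 0.2 kcal/mol as margin; at least four of five counted steps lay inside. Here: 23.5 kcal/mol with the median correction, 23.5 kcal/mol by the calculation: 0.0 kcal/mol apart, inside the margin.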